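How far along its path does the saddle point of this step lie, and does the step go with others of its kind?

Start with what sits on the atoms that react, as the drawing has them: `COC/[CH:8]=[CH:6]/[CH:1]=[CH:7]\[CH:9]=[CH2:2]>>COC[C@@H:8]1[CH2:2][CH:9]=[CH:7][CH:1]=[CH:6]1`. The left side is one open chain, the triene `[CH2:2]=[CH:9]/[CH:7]=[CH:1]\[CH:6]=[CH:8]\COC`, and the two atoms that meet are its two ends, C2 and C8. C2 is a plain methylene end, with two hydrogens on it and nothing else. C8 carries one hydrogen and the methoxymethyl group, so the one substituent of the triene stands directly on a reacting atom. The oxygen of that group lies one carbon away from C8, and a methyl group sits on the other side of the oxygen. Next to the reacting ends, C6 and C9 each carry one hydrogen, and so do C1 and C7 in the middle of the chain.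

The step drawn here, read from left to right, is a 6 pi electrocyclic ring closure.

Now walk along the chain from one end to the other: C2, C9, C7, C1, C6, C8. The double bonds are C2-C9, C7-C1 and C6-C8, and the single bonds C9-C7 and C1-C6 stand between them. The middle double bond, C7-C1, is drawn cis, with C9 and C6 on the same side of it, while C6-C8 is drawn trans.

Joining the two ends of the chain closes a ring. The product `COC[C@H]1C=CC=CC1` is a cyclohexadiene, a six-membered carbon ring with two double bonds and two saturated carbons, and one of those saturated carbons carries the methoxymethyl group.

Now the bonds, one at a time. C2-C8 forms, and this is the one new bond of the step. The three double bonds of the chain give way to two double bonds in new positions. C2-C9 drops to a single bond. C7-C1 drops to a single bond. C6-C8 drops to a single bond. C9-C7 rises to a double bond, and C1-C6 rises to a double bond. In the product, C2 is a ring methylene joined to C8 and C9, and C7-C1 is the single bond between the two ring double bonds. C8 ends up with four different groups on it: its hydrogen, the methoxymethyl group, and the ring neighbours C2 and C6. It is a stereocentre, drawn with one configuration.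

Energies are electronic, at B3LYP-D3(BJ)/def2-SVP in the gas phase, counted from the minimum at the reactant end of the path; how far a bond has come means the share made of its change in Wiberg bond order between the path's two ends. The step has a barrier of 18.2 kcal/mol and a reaction energy of -22.0 kcal/mol. The saddle point in numbers: C2-C8 2.28 Å (bond order 0.41). The 174 steps of its class, computed alike, have a median of 40% for how far the forming bond has come at the saddle point, and eight of ten lie between 37% and 41%; here it is 40%: this step lies at that median. Up to a reaction energy of -22.7 kcal/mol, their median, these steps make up the more downhill half, with saddle points at a median of 41%; the other half at 39%: 2 points apart, the more downhill half the further along, but step by step the tie is weak (a correlation of -0.45 between reaction energy and progress; short of -0.50): in this class the two halves do not part clearly; this step is of the less downhill half. Its class beside two others computed alike, in the order of their median reaction energies; each gives that median and the median of how far the bonds have come at the saddle points: a 1,3-dipolar cycloaddition of a sulfine (a thiocarbonyl oxide) to an alkyne, 405 steps: -57.5 kcal/mol, 30%; this step's class, 174 steps: -22.7 kcal/mol, 40%; a 1,3-shift of a silyl group from nitrogen to oxygen, 46 steps: +9.2 kcal/mol, 51%. In this step's class the bonds have come within 3 points of the class's median in eight of ten or more of the steps: so much to allow for on a next step of the class. At the more reliable ωB97M-V/def2-TZVP the median reaction energy for the 1,3-dipolar cycloaddition of a sulfine to an alkyne would be about -50 kcal/mol in place of -57.5 kcal/mol.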